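How high is the barrier of this ring closure, and is there one number I can quote for it?

Start with the bonds in `COC(=O)c1ccc([C-:1]([CH:9]=[CH2:4])[N+:3]#[C:5]C)cc1>>COC(=O)c1ccc([C:1]2=[CH:9][CH2:4][C:5](C)=[N:3]2)cc1`. One bond has to be made: C5-C4, the new bond that closes the ring. The drawing shows none that breaks outright. Others change their drawn order: C9-C4 drops to a single bond, and C1-C9 rises to a double bond. C5-N3 is drawn triple in the reactant and double in the product. On the left, C1 carries the formal negative charge and N3 the formal positive one; on the right, both charges are gone. The product holds a five-membered ring with one nitrogen in it, and the benzene ring bearing the ester group stays attached to C1 on both sides.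

As drawn, from left to right, this step is a 1,5-electrocyclisation of a C-vinyl nitrile ylide.

That leaves some questions to settle. How high does the saddle point stand on the way from the open chain to the ring? Does that height change when the same geometries are treated at other levels? Does a continuum solvent move it? And where does the step lead once the ring stands?

Let me fix the terms of the answer: what follows is electronic energy at ωB97M-V/def2-TZVP on geometries from B3LYP-D3(BJ)/def2-SVP in the gas phase wherever nothing else is named, with each barrier counted from the reactant at its lowest located minimum. The ring closure faces a 9.0 kcal/mol barrier in electronic energy above the reactant at its lowest located minimum at ωB97M-V/def2-TZVP//B3LYP-D3(BJ)/def2-SVP in the gas phase.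

That is one correct answer to your question, and the same saddle point has others. Now keep the structures and change the method that prices them. On the geometries optimised at B3LYP-D3(BJ)/def2-SVP, the saddle point's and those of the minima on both sides, the barrier in electronic energy above the reactant at its lowest located minimum in the gas phase comes to 11.6 kcal/mol at B3LYP-D3(BJ)/def2-SVP, 11.0 kcal/mol at B3LYP-D3(BJ)/def2-TZVP, 11.8 kcal/mol at M06-2X/def2-TZVP and 9.0 kcal/mol at ωB97M-V/def2-TZVP.

Each of these can be read against the level of the geometries. For the change of basis set alone, in electronic energy in the gas phase, the change from B3LYP-D3(BJ)/def2-SVP to B3LYP-D3(BJ)/def2-TZVP//B3LYP-D3(BJ)/def2-SVP moves the barrier, counted from the reactant at its lowest located minimum, by 0.6 kcal/mol, which counts as about the same. For the change of functional as well, in electronic energy in the gas phase, the change from B3LYP-D3(BJ)/def2-SVP to M06-2X/def2-TZVP//B3LYP-D3(BJ)/def2-SVP moves the barrier, counted from the reactant at its lowest located minimum, by 0.2 kcal/mol, which counts as about the same.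

Last come the continuum solvents, two models for each of two solvents. For the first solvent, going from the gas phase to a conductor-like polarizable continuum model of acetonitrile at B3LYP-D3(BJ)/def2-SVP, in electronic energy, moves the barrier, counted from the reactant at its lowest located minimum, by 0.1 kcal/mol, which counts as about the same, and going from the gas phase to the SMD (solvation model based on density) continuum model of acetonitrile at B3LYP-D3(BJ)/def2-SVP, in electronic energy, moves the barrier, counted from the reactant at its lowest located minimum, by 0.2 kcal/mol, which counts as about the same. For the second, going from the gas phase to a conductor-like polarizable continuum model of toluene at B3LYP-D3(BJ)/def2-SVP, in electronic energy, moves the barrier, counted from the reactant at its lowest located minimum, by 0.1 kcal/mol, which counts as about the same, and going from the gas phase to the SMD (solvation model based on density) continuum model of toluene at B3LYP-D3(BJ)/def2-SVP, in electronic energy, moves the barrier, counted from the reactant at its lowest located minimum, by 0.2 kcal/mol, which counts as about the same.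

That leaves the far end of the path, where the ring stands complete. The step ends with a reaction energy in electronic energy between the minima at the two ends of the path at B3LYP-D3(BJ)/def2-SVP in the gas phase that comes to -42.3 kcal/mol. The closure ends with a reaction energy in electronic energy between the minima at the two ends of the path at ωB97M-V/def2-TZVP//B3LYP-D3(BJ)/def2-SVP in the gas phase that comes to -51.8 kcal/mol.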